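Which bonds have to be made and broken in `C[N+:3](=[CH2:6])[CH2-:1].CN(C)[CH:5]=[CH2:7]>>CN(C)[C@@H:5]1[CH2:1][N:3](C)[CH2:6][CH2:7]1`? As drawn, from left to right, this step is a 1,3-dipolar cycloaddition of an azomethine ylide to an alkene. You make two new bonds, C6-C7 and C1-C5, each joining an end of one molecule to an end of the other. And what is broken? No bond is lost outright: C6-N3 drops to a single bond, and C7-C5 drops to a single bond. What are the two molecules on the left? The ylide is a chain of three atoms, C1, N3 and C6, where N3 bears the formal plus charge and a methyl group, C1 is a methylene carbon with the formal minus charge, and C6 is a methylene end. The alkene has a methylene end at C7, and C5 carries one hydrogen and a dimethylamino group. And on the right? You have one neutral molecule, a saturated ring of five atoms, N3, C6, C7, C5 and C1, with the methyl group on N3 and the dimethylamino group on C5, which is a stereocentre in the drawing. By reaction energy is meant the difference between the separate, relaxed molecules of the two sides; the energies are electronic, in the gas phase; both levels are run on one set of geometries, from B3LYP-D3(BJ)/def2-SVP. At B3LYP/def2-SVP this step's reaction energy is -55.3 kcal/mol; at B3LYP-D3(BJ)/def2-SVP it is -62.4 kcal/mol, a shift of -7.1 kcal/mol. Among the 449 steps counted for this class, the median shift is -8.0 kcal/mol, with eight of ten between -9.3 kcal/mol and -6.5 kcal/mol; among those counted, this step lies inside that span. With a further step of this class in hand, its reaction energy at B3LYP/def2-SVP less 8.0 kcal/mol stands for the one at B3LYP-D3(BJ)/def2-SVP, with a margin of 1.5 kcal/mol (how far the span above reaches from its median); the margin is on the shift between the two levels alone, not on how accurate either level is. Applied to this step, the rule turns -55.3 kcal/mol into -63.3 kcal/mol (less 8.0 kcal/mol), against -62.4 kcal/mol at B3LYP-D3(BJ)/def2-SVP, 0.9 kcal/mol away, inside the margin.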